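`[H]/N=[CH:6]\[NH:7][C:4](C)(OC)[CH2:8]C`

How far is the barrier of this step corrected, and what does the step do to its atoms?

The ring of atoms in which the bonds change holds C4, N7, C6 and C8, four atoms at the saddle point of this reaction: `[H]/N=[CH:6]\[NH:7][C:4](C)(OC)[CH2:8]C>>[H]/[N:7]=[C:4](/C)OC.[H]/N=[CH:6]/[CH2:8]C`. The steps of one class all share one pattern of changing bonds between the same elements; in this step a carbon-carbon bond forms, a carbon-carbon bond breaks, a carbon-nitrogen bond breaks and a carbon-nitrogen single bond becomes a double bond; the members are steps that start from one molecule, taken from two public data sets and computed anew. Of a structure only the changing bonds, and which of them have an atom in common, decide on membership; 10 non-hydrogen atoms is the largest member's size.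

The one reactant, `[H]/N=[CH:6]\[NH:7][C:4](C)([CH2:8]C)OC`, is an open chain. C4 is a carbon with four single bonds: to a methyl group, to a methoxy group, to N7 and to C8, the methylene end of an ethyl group. N7 carries one hydrogen and links C4 to C6. C6 carries one hydrogen and a double bond to a terminal nitrogen that bears a hydrogen of its own.

C8 is bonded to C4 in the reactant and to C6 in a product: C8-C4 breaks and C8-C6 forms. C6-N7 breaks as well, and that parts the one molecule into two. C4-N7 rises to a double bond.

In `[H]/[N:7]=[C:4](/C)OC` the new feature is that double bond: C4 now bears the methyl group, the methoxy group and N7, which carries one hydrogen. In `[H]/N=[CH:6]/[CH2:8]C` the new bond is C8-C6: C6 now bears the ethyl group along with its hydrogen and its double bond to nitrogen.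

B3LYP-D3(BJ)/def2-SVP, gas phase, for energies, geometries and harmonic frequencies alike; in this class one molecule passes through the saddle point, and both barriers count from the minimum at the reactant end of the path. Zero-point energy is what a molecule's vibrations keep at absolute zero; a barrier takes in its change from starting point to saddle point. This step's barrier is 87.5 kcal/mol in electronic energy and 84.2 kcal/mol with zero-point energy: a correction of -3.3 kcal/mol. -3.2 kcal/mol is the median correction over 151 of the class's steps, and -4.2 kcal/mol to -2.4 kcal/mol holds four in five of them; the step told here lies inside that range. A margin of 1.0 kcal/mol around the electronic barrier less 3.2 kcal/mol took in at least four in five of these steps: keep it for a further step. What the median correction gives here, 84.3 kcal/mol, misses the computed 84.2 kcal/mol by 0.1 kcal/mol: inside the margin.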